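Exam question: trace the reaction `C[C:8](=[O:2])/[CH:6]=[CH:1]/C(F)(F)F.CN(C)[CH:3]=[CH2:9]>>CN(C)[C@@H:3]1[O:2][C:8](C)=[CH:6][C@@H:1](C(F)(F)F)[CH2:9]1` along its path, and say where its transition state lies, how high its barrier stands and in what order its bonds change.

C1 carries the trifluoromethyl group and is double-bonded to C6. C6 is joined to C8, which carries a methyl group and the carbonyl oxygen O2. In the other partner, C3 carries the dimethylamino group and is double-bonded to C9, a methylene end. Two bonds form, C1-C9 and O2-C3. The drawn product has a six-membered ring. In the drawing, C6-C8 rises to a double bond, while C1-C6, C8-O2 and C9-C3 each drop to a single bond.

As drawn, from left to right, this step is a hetero-Diels-Alder reaction of a heterodiene with an alkene.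

The forecaster reasoned that the trifluoromethyl group and the carbonyl at C8 would drain electron density from the enone and leave C1 strongly electrophilic. The forecaster thought that the dimethylamino group would push density onto C9 and make that carbon nucleophilic. The forecaster expected C9 to attack C1 first, with O2 swinging in only afterwards to close O2-C3. It reasoned that the path would look like two stages, a nucleophilic addition that defines the barrier and then a ring closure running downhill from the saddle. The forecaster judged that the barrier above the complex would be low because the partners are well matched in polarity. The forecaster expected an early transition state, with C1-C9 still long and O2-C3 barely begun.

Here the level is B3LYP-D3(BJ)/def2-SVP in the gas phase, energies are told in electronic energy and a barrier is measured from the complex of the two partners, save where something else is named. The path computed for this step runs through the exo saddle point. The charges are IAO charges and the bond orders are of Wiberg's kind, in the IAO basis.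

For the pairs C1-C9 and O2-C3, at 3% of the stretch of the path in which the bonds change, the electronic energy at B3LYP-D3(BJ)/def2-SVP in the gas phase is 6.7 kcal/mol above the complex of the two partners, with C1-C9 at 2.64 Å (bond order 0.09), O2-C3 at 2.84 Å (0.02).

Where does the transition state lie? The transition state lies at 31% of the stretch of the path in which the bonds change. On the place of the saddle point, the blind forecast that the transition state would be early holds: at the transition state the two forming bonds stand, on average, at 30% of their change in bond order; under 40% counts as early and over 60% as late, so it is early; the per cent of the stretch measures something else, the place on the way.

How high is the barrier? The calculation gives a 17.6 kcal/mol barrier above the complex of the two partners, in electronic energy at ωB97M-V/def2-TZVP//B3LYP-D3(BJ)/def2-SVP in the gas phase. The path's own barrier is a 12.7 kcal/mol barrier above the complex of the two partners, in electronic energy at B3LYP-D3(BJ)/def2-SVP in the gas phase. The blind forecast of 8.0 kcal/mol for the barrier in electronic energy above the complex of the two partners at B3LYP-D3(BJ)/def2-SVP in the gas phase came out 4.7 kcal/mol too low.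

Do the two forming bonds change together or one after the other? The blind forecast that C1-C9 would change before O2-C3 along the path holds: along the path O2-C3 lags behind C1-C9. C1-C9 has made half of its change by 31% of the stretch of the path in which the bonds change, and O2-C3 has made half of its change by 73% of that stretch. The blind forecast that the path would run in two stages does not hold: the path runs in one stage.

The pair to look at now is O2-C3: at 75% of the stretch of the path in which the bonds change, the electronic energy at B3LYP-D3(BJ)/def2-SVP in the gas phase is 1.1 kcal/mol below the complex of the two partners, with C1-C9 at 1.56 Å (bond order 0.94), O2-C3 at 1.95 Å (0.46).

From the point at 75% of that stretch the energy has 21.5 kcal/mol yet to fall to the minimum at the product end of the path. The step has a -22.6 kcal/mol reaction energy between the minima at the two ends of the path, in electronic energy at B3LYP-D3(BJ)/def2-SVP in the gas phase.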